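The forecaster could see the structures and the bonds that change, and it could see no number of the calculation. What do those structures offer? The step as drawn is `C/[N+:7]([CH2-:4])=[CH:5]/[C:1](C)=[O:8].Br[C:2]#[CH:3]>>C[N:7]1[CH2:4][C:2](Br)=[CH:3][C@H:5]1[C:1](C)=[O:8]`. As drawn, from left to right, this step is a 1,3-dipolar cycloaddition of an azomethine ylide to an alkyne. Partner A is `[CH2-:4]/[N+:7](C)=[CH:5]\[C:1](C)=[O:8]`, which bears C1, C4, C5, N7 and O8, and partner B is `[CH:3]#[C:2]Br`, which bears C2 and C3. Two bonds form, C5-C3 and C4-C2. The drawn product carries a five-membered ring with one nitrogen in it. The acetyl group stands on C5, C4 is a bare methylene end, and the bromine stands on C2.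

What could be reasoned from that alone? The forecaster reasoned that the acetyl group would pull electron density from C5. It expected the highest occupied orbital of the ylide to sit mainly on C4. The forecaster thought that the bromine would make C2 the preferred site of attack. It expected C4-C2 to be the shorter of the two new bonds at the transition state, and it expected C5-C3 to stay the longer. For the height of the barrier, the forecaster judged that the acetyl group would temper a very reactive ylide. It thought that the alkyne would be a reluctant partner. It expected the joining of two molecules to cost free energy. From these points the forecaster inferred a value for the barrier. The forecaster expected the transition state to come early because forming two new bonds and a ring should release much energy. Both new bonds should then still be long at that point.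

What has to be known now, item by item? How many stages does the path have? The path has a single stage, and the saddle point has a single imaginary frequency of 333i cm-1. Next comes the height of the climb. The setting, unless another is named: free energy (harmonic, 1 M), ωB97M-V/def2-TZVP//B3LYP-D3(BJ)/def2-SVP, the gas phase, with a barrier measured from the separated molecules. Level after level on the same structures (the saddle point and the minima on both sides, from B3LYP-D3(BJ)/def2-SVP), the barrier in free energy (harmonic, 1 M) above the separated molecules in the gas phase reads 10.7 kcal/mol at B3LYP-D3(BJ)/def2-SVP, 14.6 kcal/mol at M06-2X/def2-TZVP, 10.1 kcal/mol at PBE0-D3(BJ)/def2-SVP, 12.0 kcal/mol at PBE0-D3(BJ)/def2-TZVP and 13.9 kcal/mol at ωB97M-V/def2-TZVP. The blind forecast of 18.0 kcal/mol for the barrier in free energy (harmonic, 1 M) above the separated molecules at ωB97M-V/def2-TZVP//B3LYP-D3(BJ)/def2-SVP in the gas phase was 4.1 kcal/mol too high.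

What does the whole step release? For the two sides of the reaction, the calculation has a -64.7 kcal/mol reaction energy in free energy (harmonic, 1 M) between the separate, relaxed molecules of the two sides at ωB97M-V/def2-TZVP//B3LYP-D3(BJ)/def2-SVP in the gas phase. Which partner pays more for its transition-state shape? The electronic distortion energy of partner A at B3LYP-D3(BJ)/def2-SVP in the gas phase, 6.3 kcal/mol, is smaller than that of partner B, 8.9 kcal/mol. Between the two, the calculation finds an electronic interaction energy of -13.4 kcal/mol between the two distorted partners at the transition state at B3LYP-D3(BJ)/def2-SVP in the gas phase.

Where do the new bonds end up? The product has C5-C3 at 1.51 Å at the product end of the path and C4-C2 at 1.50 Å. And how long are they at the saddle point? The optimised structure has C4-C2 at 2.36 Å at the transition state. The forecast of 2.20 Å for C4-C2 was 0.16 Å too short. What of the other new bond? The same structure has C5-C3 at 2.60 Å. The forecast of 2.45 Å for C5-C3 was 0.15 Å too short, which counts as a hit.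

A length alone leaves open how much bond is present, and a careful reader will ask for bond orders. Charges are IAO charges and bond orders are Wiberg bond orders in the IAO basis, at B3LYP-D3(BJ)/def2-SVP. The saddle point carries a bond order of 0.17 for C5-C3 at the transition state and a bond order of 0.24 for C4-C2. Around these two stand a bond order of 2.61 for C3-C2 and a bond order of 1.42 for C4-N7. Which way does electron density run between the partners? The gap from the HOMO of partner A to the LUMO of partner B at B3LYP-D3(BJ)/def2-SVP, 5.2 eV, is smaller than the gap from the HOMO of partner B to the LUMO of partner A at B3LYP-D3(BJ)/def2-SVP, 6.2 eV. In the charges, partner A has given up 0.14 e of charge at the transition state, and partner B has taken up 0.14 e of charge at the transition state.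

One question remains: where on the path does the saddle point stand? C5-C3 has made 17% of its change in bond order at the transition state, and C4-C2 has made 24% of its change in bond order. On average the two forming bonds stand at 20% of their change in bond order. The calculation also gives a synchronicity of 0.82 at the transition state. The blind forecast that the transition state would be early holds: the saddle point is early.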